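Start with what hangs on the three reacting atoms in `[H]/N=C1/C(=C)[C@@:7]2(C)[CH-:9][N@@H+:4]12>>[H]/N=C1/C(=C)[C:7](C)=[CH:9][NH:4]1`: C7 carries a methyl group and a ring carbon bearing an exocyclic methylene, C9 carries one hydrogen and a formal negative charge, and N4 carries one hydrogen, a formal positive charge and a bond to an imine carbon. This step is classed by the bonds that change in it: a carbon-nitrogen bond breaks and a carbon-carbon single bond becomes a double bond; the other members are steps that start from one molecule, taken from a public data set and computed anew, that share this pattern. Membership goes by the changing bonds and by which of them share an atom, not by what else the molecule bears; the largest member has 10 non-hydrogen atoms. The reactant is a fused bicycle with no net charge. C7, C9 and N4 make up a three-membered ring. That ring shares the N4-C7 edge with a four-membered ring running through N4, the imine carbon, the methylene-bearing carbon and C7. The two formal charges sit on neighbouring atoms, N4 and C9, which are joined by a single bond in the drawing. In this step the N4-C7 bond breaks, which opens the shared edge, and C7-C9 rises to a double bond. The product is a neutral five-membered ring made of N4, C9, C7 and the two other ring carbons. What is new in it is the C7-C9 double bond: C7 is now an alkene carbon bearing the methyl group, C9 is an alkene carbon bearing one hydrogen, and N4 is a neutral nitrogen bearing one hydrogen. On geometries from B3LYP-D3(BJ)/def2-SVP throughout: electronic energies in the gas phase, with barriers from the minimum at the reactant end of the path. This step's barrier is 7.2 kcal/mol at M06-2X/def2-TZVP and 6.5 kcal/mol at ωB97M-V/def2-TZVP: it moves by -0.7 kcal/mol. That move has a median of -0.9 kcal/mol in its class (87 steps computed alike) and runs from -1.5 kcal/mol to -0.3 kcal/mol in eight of ten: this step lies inside that span. Take the barrier at M06-2X/def2-TZVP of a next step computed alike and add the median of its class; the barrier at ωB97M-V/def2-TZVP should lie within 0.6 kcal/mol of that: the sum lay that near in eight of ten or more of the steps counted. With nothing added this step's barrier at M06-2X/def2-TZVP lies 0.7 kcal/mol from the one at ωB97M-V/def2-TZVP; the class's median brings it to 6.3 kcal/mol, which is 0.2 kcal/mol off: within the allowance. This step is itself among the 87 steps counted.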